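Look at `C[c:9]1[c:3](N)[c:7](C)[nH][c:4]1O>>C[C:9]1=[C:3](N)[C@@:7]2(C)N[C@@:4]12O` and start with the groups: C4 carries a hydroxy group, C7 a methyl group, C3 an amino group and C9 a second methyl group, and the ring nitrogen, with its hydrogen, stands between C4 and C7. A carbon-carbon bond forms, an aromatic carbon-carbon bond becomes a double bond, two aromatic carbon-carbon bonds become single bonds and two aromatic carbon-nitrogen bonds become single bonds: this step and the other members of its class, steps that start from one molecule, taken from two public data sets and computed anew, share this pattern of bonds. Membership goes by the changing bonds and by which of them share an atom, not by what else the molecule bears; the largest member has 9 non-hydrogen atoms.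

What is the reactant? It is a pyrrole, a five-membered ring of four carbons and one nitrogen, with a substituent on every carbon. Which atoms do you watch? C4 and C7 are the two ring carbons bonded to the nitrogen, and C4-C7 forms between them. C4-C9 drops to a single bond, C3-C7 drops to a single bond, and C3-C9 rises to a double bond. What is new in the product? Two fused rings share C4-C7: a three-membered ring of C4, C7 and the nitrogen, and a four-membered ring of C4, C7, C3 and C9. C4 now bears four single bonds, to the hydroxy oxygen, the nitrogen, C7 and C9. C7 also bears four, to its methyl carbon, the nitrogen, C3 and C4. C3 and C9 are the two ends of the double bond.

In this class one molecule passes through the saddle point; its barriers here are measured from the minimum at the reactant end of the path, at B3LYP-D3(BJ)/def2-SVP, gas phase, on that level's own geometries and harmonic frequencies. The energy that vibrations keep at absolute zero, the zero-point energy, differs between starting point and saddle point: that difference is added to the electronic barrier. A correction of -1.7 kcal/mol leads from this step's barrier of 84.6 kcal/mol in electronic energy to 82.9 kcal/mol with zero-point energy. Among 58 steps of this class the correction runs from -2.9 kcal/mol to -1.6 kcal/mol in four cases of five, with -2.4 kcal/mol as its median; the step told here lies inside that range. With 2.4 kcal/mol taken off, the electronic barrier met the barrier with zero-point energy within 0.8 kcal/mol in at least four of five counted steps; the same serves for a further step of the class. On this step the rule predicts 82.2 kcal/mol, the calculation finds 82.9 kcal/mol, 0.7 kcal/mol away, inside the margin.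

How often such an estimate holds was counted on some computed cases of the class; for further cases it may hold less often.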